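Two bonds have to be made and two have to be broken in `CCC[CH2:7][OH:1].C[C:5](COC(F)(F)F)=[O:4]>>CCC[CH:7]=[O:1].C[C@H:5](COC(F)(F)F)[OH:4]`: H7-C5 and H1-O4 form, while H7-C7 and O1-H1 break. As drawn, from left to right, this step is an uncatalysed transfer of two hydrogens from an alcohol to a carbonyl group.

Let us read the structures on the board. In the first molecule, C7 carries O1, H7 and a propyl chain, and O1 carries H1. In the second, C5 is double-bonded to O4 and carries a methyl group and a methylene group, and that methylene leads through an oxygen to a trifluoromethyl group. On the right-hand side, C7-O1 rises to a double bond and C5-O4 drops to a single bond, with the former H7 now on C5 and the former H1 on O4.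

The saddle point of this step and the minima on both sides are optimised at B3LYP-D3(BJ)/def2-SVP in the gas phase. Every other level on our board is a single point on those geometries. What happens to the barrier when we strip the dispersion term from that level? What happens when we pass to PBE0-D3(BJ)/def2-SVP on the same structures? And how high is the barrier at each level?

Before we write any energy, we fix the convention: what follows is electronic energy at B3LYP-D3(BJ)/def2-SVP in the gas phase, with each barrier counted from the separated molecules, wherever nothing else is named.

We take the shifts ahead of the barriers, starting with the dispersion term. At B3LYP-D3(BJ)/def2-SVP, in electronic energy, the D3(BJ) dispersion term lowers the barrier, counted from the separated molecules, by 6.9 kcal/mol. Now we change level once more, on the same structures. Set against B3LYP-D3(BJ)/def2-SVP, PBE0-D3(BJ)/def2-SVP//B3LYP-D3(BJ)/def2-SVP lowers the barrier, counted from the separated molecules, by 1.9 kcal/mol; both barriers are in electronic energy in the gas phase.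

Now we come to the barriers themselves, taken in that same order of levels. On our board, level after level on the same structures (the saddle point and the minima on both sides, from B3LYP-D3(BJ)/def2-SVP), the barrier in electronic energy above the separated molecules in the gas phase reads 17.9 kcal/mol at B3LYP-D3(BJ)/def2-SVP, 24.8 kcal/mol at B3LYP/def2-SVP and 16.0 kcal/mol at PBE0-D3(BJ)/def2-SVP.

One question stays open: how do the two sides of the step compare in energy, with the separated products set against the separated reactants? Our new column starts with a reaction energy that comes to -0.7 kcal/mol in electronic energy between the separate, relaxed molecules of the two sides at B3LYP-D3(BJ)/def2-SVP in the gas phase. Beneath it we write a reaction energy that comes to -0.9 kcal/mol in electronic energy between the separate, relaxed molecules of the two sides at B3LYP/def2-SVP//B3LYP-D3(BJ)/def2-SVP in the gas phase. The column closes with a reaction energy that comes to -0.8 kcal/mol in electronic energy between the separate, relaxed molecules of the two sides at PBE0-D3(BJ)/def2-SVP//B3LYP-D3(BJ)/def2-SVP in the gas phase. Outside that comparison, ωB97M-V/def2-TZVP, which benchmarks usually find more accurate, gives this step a barrier of 26.8 kcal/mol on the same geometries.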